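`Brc1ccc([NH2+:7][BH3-:5])cc1.C1CC1[N:6]=[CH2:1]`

Both reactions start from the same imine, `[CH2:1]=[N:6]C1CC1`, with a cyclopropyl group on N6. What differs is the group on N7 of the amine-borane: `[BH3-][NH2+]c1ccc(Br)cc1` carries a 4-bromophenyl group there and `[BH3-][NH2+]COC` a methoxymethyl group. The step as drawn for the 4-bromophenyl member is `Brc1ccc([NH2+:7][BH3-:5])cc1.C1CC1[N:6]=[CH2:1]>>Brc1ccc([NH:7][BH2:5])cc1.C1CC1[NH:6][CH3:1]`, and the methoxymethyl member is labelled alike. H7-N7 and B5-H5 break, and H7-N6 and H5-C1 form. The varied group stands directly on an atom that loses a bond.

The forecaster reasoned that the bromine-bearing ring would take up the electron density left on N7 as the proton departs. That proton would then be more acidic than in the methoxymethyl member, whose group was expected to offer no such conjugative relief. The aryl nitrogen should also give a less hydridic hydrogen on B5, but the forecaster judged that the proton was the more demanding part of the transfer, and that a more acidic proton would lower the whole saddle. It expected the 4-bromophenyl member to have the lower barrier, and it judged how wide the gap between the two members would be.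

The level is ωB97M-V/def2-TZVP//B3LYP-D3(BJ)/def2-SVP in the gas phase, the energies are given in electronic energy and a barrier is counted from the separated molecules, unless something else is named. On the order of the two members, the blind forecast that the 4-bromophenyl member would have the lower barrier holds: the barrier in electronic energy above the separated molecules at ωB97M-V/def2-TZVP//B3LYP-D3(BJ)/def2-SVP in the gas phase for the methoxymethyl member, 15.8 kcal/mol, is higher than that for the 4-bromophenyl member, 10.0 kcal/mol. The blind forecast of 3.0 kcal/mol for the gap by which the 4-bromophenyl member would lie below the other, both barriers taken in electronic energy above the separated molecules at ωB97M-V/def2-TZVP//B3LYP-D3(BJ)/def2-SVP in the gas phase, came out 2.8 kcal/mol too small. Between the two groups, the barrier in electronic energy above the separated molecules at ωB97M-V/def2-TZVP//B3LYP-D3(BJ)/def2-SVP in the gas phase of the 4-bromophenyl member lies 5.8 kcal/mol below that of the methoxymethyl member. In the calculation, the barrier in electronic energy above the separated molecules at B3LYP-D3(BJ)/def2-SVP in the gas phase for the methoxymethyl member, 7.5 kcal/mol, is higher than that for the 4-bromophenyl member, 2.0 kcal/mol.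

What do the bonds look like at each transition state? Charges are IAO charges and bond orders are Wiberg bond orders in the IAO basis, at B3LYP-D3(BJ)/def2-SVP. The transition state is early in both members, and the two members are about the same in the mean share of their change in bond order that the four forming and breaking bonds have made and the charge on H7, all at the transition state.

The bond to ask about next is H7-N7, on the atom that bears the group. H7-N7 and H7-N6 are about equally far along at the transition state of the 4-bromophenyl member. Turning to the hydrogen on boron, at the transition state of the 4-bromophenyl member, B5-H5 is less advanced than H7-N7, and at the transition state of the 4-bromophenyl member, B5-H5 and H5-C1 are about equally far along. The methoxymethyl member has its own answer: H7-N6, H5-C1, H7-N7 and B5-H5 are about equally far along at the transition state of the methoxymethyl member. As a measure of how evenly the bonds change, the synchronicity at the transition state of the 4-bromophenyl member, 0.74, is smaller than that at the transition state of the methoxymethyl member, 0.98. For the step as a whole, the reaction energy in electronic energy between the separate, relaxed molecules of the two sides at ωB97M-V/def2-TZVP//B3LYP-D3(BJ)/def2-SVP in the gas phase for the methoxymethyl member, -30.0 kcal/mol, is higher than that for the 4-bromophenyl member, -33.6 kcal/mol.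

The reacting atoms carry charges as well. Starting at the atom with the group, the charge on N7 at the transition state of the 4-bromophenyl member, -0.32 e, is more positive than that at the transition state of the methoxymethyl member, -0.35 e. At boron, the charge on B5 at the transition state of the 4-bromophenyl member, -0.29 e, is more negative than that at the transition state of the methoxymethyl member, -0.22 e, and on the transferring hydrogen, the charge on H5 at the transition state of the 4-bromophenyl member, -0.02 e, is more negative than that at the transition state of the methoxymethyl member, 0.03 e. At the receiving carbon, the charge on C1 at the transition state of the methoxymethyl member, -0.09 e, is more negative than that at the transition state of the 4-bromophenyl member, -0.05 e. That leaves the imine nitrogen, which takes up H7: the charge on N6 at the transition state of the methoxymethyl member, -0.35 e, is more negative than that at the transition state of the 4-bromophenyl member, -0.27 e.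

Does the charge on N6 go along with the barrier in this pair?

In this pair the lower barrier in electronic energy above the separated molecules at ωB97M-V/def2-TZVP//B3LYP-D3(BJ)/def2-SVP in the gas phase goes with the less negative charge on N6 at the transition state.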